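`O[CH2:1]O.[H]/[N:7]=[CH:9]/[C:3](C)=[CH2:6]`

Two hydroxyl groups sit on C1 of `O[CH2:1]O`, which also holds H1, the hydrogen that moves in this step. In `[H]/[N:7]=[CH:9]/[C:3](C)=[CH2:6]`, C3 carries a methyl group and stands between the methylene end C6 and C9, a carbon with one hydrogen that is double-bonded to N7, and N7 bears a hydrogen of its own. The step as drawn is `O[CH2:1]O.[H]/[N:7]=[CH:9]/[C:3](C)=[CH2:6]>>C/[C:3]([CH2:6][CH:1](O)O)=[CH:9]/[NH2:7]`. Sorted by what happens to the bonds, this step stands with steps that start from two molecules, from a public data set, recomputed alike, in which likewise a carbon-carbon bond forms, a hydrogen-nitrogen bond forms, a carbon-hydrogen bond breaks, a carbon-carbon single bond becomes a double bond, a carbon-carbon double bond becomes a single bond and a carbon-nitrogen double bond becomes a single bond. In the steps of one class the same bonds change and the same ones share an atom; the members have at most 9 non-hydrogen atoms.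

The methylene end C6 takes up C1, and C1-C6 forms as a new bond. H1 passes from carbon to nitrogen: C1-H1 breaks and N7-H1 forms. Along the chain between them, C9-N7 drops to a single bond, C9-C3 rises to a double bond and C3-C6 drops to a single bond. At the saddle point the reacting atoms C1, C6, C3, C9, N7 and H1 form a ring of six atoms. What is new in the product is a carbon chain running from C3 through the methylene link C6 to C1, with a double bond at C3-C9 and an amino group, N7 with two hydrogens, on C9.

On geometries from B3LYP-D3(BJ)/def2-SVP throughout: electronic energies in the gas phase, with barriers from the separated molecules. The barrier of this step: 41.4 kcal/mol at B3LYP-D3(BJ)/def2-SVP; 51.5 kcal/mol at ωB97M-V/def2-TZVP; the move, +10.1 kcal/mol. Over 51 steps of the class, computed alike, that change has a median of +7.4 kcal/mol; its middle eight tenths run from +6.2 kcal/mol to +9.9 kcal/mol: this step lies over the upper end of that span. For a next step of this class computed alike, add the class's median to its barrier at B3LYP-D3(BJ)/def2-SVP and allow 2.5 kcal/mol either way for the barrier at ωB97M-V/def2-TZVP: of the steps counted, eight of ten or more bear that out. If nothing is added, this step's barrier at B3LYP-D3(BJ)/def2-SVP is 10.1 kcal/mol off the one at ωB97M-V/def2-TZVP; adding the median gives 48.8 kcal/mol and leaves 2.7 kcal/mol: outside the allowance. This step is one of the 51 steps counted.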